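I start at the reactant end of the path, where every bond is still as drawn. Here is the step: `O=[N+]([O-])c1ccc([N:1]=[N+:4]=[N-:3])cc1.COC(=O)C[C:5]#[CH:7]>>COC(=O)C[c:5]1[n:3][n:4][n:1](-c2ccc([N+](=O)[O-])cc2)[cH:7]1`. As drawn, from left to right, this step is a 1,3-dipolar cycloaddition of an azide to an alkyne.

Take the azide first. Its three nitrogens run in a chain: N1, N4, N3. N1 is the one bonded to the benzene ring, and that ring carries a nitro group opposite the azide. As drawn, N4 has the formal plus charge and N3 the formal minus. Now the alkyne. C7 is the terminal carbon and carries a hydrogen. C5 is the inner carbon, and it carries a methylene group that leads on to a methyl ester.

Two bonds form: N1-C7 and N3-C5. The drawing pairs the atoms that way round, so the nitrogen with the benzene ring ends up next to the ring carbon with the hydrogen, and the methylene group ends up on the carbon bonded to N3. The product has a new five-membered ring. Its ring atoms are N1, N4, N3, C5 and C7. The ester and the nitro group stand unchanged on both sides of the arrow as drawn, and I leave them out of what comes next.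

Before I read anything off the path, I want its terms straight. What follows is electronic energy at B3LYP-D3(BJ)/def2-SVP in the gas phase, with each barrier counted from the complex of the two partners, wherever nothing else is named. By bond order is meant the Wiberg bond order in the IAO basis. The path runs in one stage.

Where does the transition state lie? 32% of the stretch of the path in which the bonds change lies before the transition state. The two bonds to read there are N1-C7 and N3-C5. In the calculation, 32% of the way along the stretch of the path in which the bonds change, the electronic energy at B3LYP-D3(BJ)/def2-SVP in the gas phase lies 19.9 kcal/mol above the complex of the two partners; N1-C7 measures 2.27 Å (bond order 0.25), N3-C5 measures 2.13 Å (0.31).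

How high is the barrier for a chemist planning this step? The calculation gives a 19.9 kcal/mol barrier at B3LYP-D3(BJ)/def2-SVP in the gas phase, in electronic energy, above the complex of the two partners. Beside it stands a 24.1 kcal/mol barrier at ωB97M-V/def2-TZVP//B3LYP-D3(BJ)/def2-SVP in the gas phase, in electronic energy, above the complex of the two partners.

How far have the two forming bonds come at the transition state? The two forming bonds have made 22% of their change in bond order at the transition state, on average: by that measure (under 40% early, over 60% late) it is early; where it lies on the way, in per cent of the stretch, is another measure.

Then come back to N1-C7 and N3-C5, the two bonds the new ring needs. Along the computed path, 97% of the way along the stretch of the path in which the bonds change, the electronic energy at B3LYP-D3(BJ)/def2-SVP in the gas phase lies 35.3 kcal/mol below the complex of the two partners; N1-C7 measures 1.52 Å (bond order 1.12), N3-C5 measures 1.40 Å (1.23).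

At 97% of that stretch the path is not yet at its end: the energy there lies 31.5 kcal/mol above the minimum at the product end of the path. The whole step comes to a -66.8 kcal/mol reaction energy at B3LYP-D3(BJ)/def2-SVP in the gas phase, in electronic energy, between the minima at the two ends of the path.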